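The groups at the reacting atoms can be read straight off the drawing: `C[C-:1](C#N)[NH+:6]=[CH2:2].C[CH3:9]>>C[CH:1](C#N)[NH:6][CH2:2][CH2:9]C`. A class here gathers steps in which the same bonds change; in this step a carbon-carbon bond forms, a carbon-hydrogen bond forms, a carbon-hydrogen bond breaks and a carbon-nitrogen double bond becomes a single bond; its fellow members are steps that start from two molecules, from a public data set, recomputed here. The class takes in which changing bonds share an atom and leaves out all else in a structure; in size the members go up to 9 non-hydrogen atoms. The molecule `[CH2:2]=[NH+:6][C-:1](C)C#N` has C1 carrying a methyl group, a cyano group and N6, and C1 is drawn with a negative charge. N6 has the positive charge and one hydrogen, and a double bond ties it to C2, a methylene end with two hydrogens and no other group. The partner `C[CH3:9]` is ethane: C9 carries H9, two further hydrogens and a methyl group. The C9-H9 bond breaks, and H9 goes to the negatively charged carbon in the new C1-H9 bond. The C2-C9 bond forms, which links the ethane carbon to the methylene end. C2-N6 drops to a single bond. In the product, `C[CH2:9][CH2:2][NH:6][CH:1](C)C#N`, both formal charges are gone: C1 now bears a hydrogen, N6 is an amine nitrogen with single bonds to C1 and C2, and C2 heads a propyl chain with C9 as its middle carbon. Electronic energies in the gas phase, barriers from the separated molecules; both levels on geometries from B3LYP-D3(BJ)/def2-SVP. At B3LYP/def2-SVP this step's barrier is 49.2 kcal/mol, at B3LYP-D3(BJ)/def2-SVP 43.3 kcal/mol: a move by -5.9 kcal/mol. Over 54 steps of the class, computed alike, that change has a median of -5.5 kcal/mol; its middle eight tenths run from -7.0 kcal/mol to -4.3 kcal/mol: this step lies inside that span. What carries over to a next step computed alike is the barrier at B3LYP/def2-SVP plus the class's median, with an allowance of 1.5 kcal/mol, as an estimate of the barrier at B3LYP-D3(BJ)/def2-SVP: the sum lay that near in eight of ten or more of the steps counted. If nothing is added, this step's barrier at B3LYP/def2-SVP is 5.9 kcal/mol off the one at B3LYP-D3(BJ)/def2-SVP; the class's median added gives a sum of 43.7 kcal/mol, 0.4 kcal/mol away: within the allowance. This step is one of the 54 steps counted.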